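Bonds to make and break in `FC(F)(F)[C:6]([CH:7]=[CH2:9])=[CH2:3].COC(=O)[C:1](Br)=[CH2:8]>>COC(=O)[C@:1]1(Br)[CH2:3][C:6](C(F)(F)F)=[CH:7][CH2:9][CH2:8]1`: C9-C8 and C3-C1 form, each joining an end of the diene to a carbon of the alkene partner, and nothing breaks outright. C6-C3, C9-C7 and C8-C1 each drop to a single bond, and C7-C6 rises to a double bond. The diene is an open chain of four carbons, running C3, C6, C7, C9, with its double bonds drawn between C3 and C6 and between C7 and C9. C3 and C9 are its methylene ends, C7 carries one hydrogen, and the inner carbon C6 carries a trifluoromethyl group. The partner is a small alkene, with C1 doubly bonded to the methylene carbon C8. C1 carries a bromine and a methoxycarbonyl group, and C8 carries two hydrogens. What is new in the product is a six-membered ring of C1, C3, C6, C7, C9 and C8. C1 is now a stereocentre holding bromine, the methoxycarbonyl group, C3 and C8, with the single carbon C3 between it and the trifluoromethyl-bearing C6. This is the exo path, and the carbonyl group on C1 is s-cis.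

A card (a summary in numbers, counted over reactions of one class) of this reaction's class rests on 50 reactions that we have computed ourselves; each is, as drawn, a Diels-Alder reaction; they all pair itaconic anhydride or a monosubstituted alkene with a 1-substituted or 2-substituted open-chain diene, or a 1,1-disubstituted alkene with a 2-substituted one; of each the card counts the path that puts the dienophile's carbonyl group on its double bond exo (away from the diene's inner carbons) and places the carbon that bears it 1,3 to the diene's substituted carbon on the new ring. The setting: electronic energy, ωB97M-V/def2-TZVP//B3LYP-D3(BJ)/def2-SVP, the gas phase; a barrier is measured from the separated molecules. With 16.7 kcal/mol as their median, eight of ten of the card's barriers fall between 15.3 kcal/mol and 22.0 kcal/mol. The card's test on itself: each member is left out in turn and given the median of the others; the mean absolute error is 2.0 kcal/mol, and 72% of the estimates lie within two kcal/mol. The estimate for this reaction is 16.7 kcal/mol: the median of the members beside it. 16.1 kcal/mol is the barrier from this reaction's own calculation. This reaction's barrier falls inside the span of eight of ten of the card's barriers. The estimate came out 0.6 kcal/mol too high, a miss smaller than the card's mean error of 2.0 kcal/mol. The card tells the two forming bonds by their length: in each of its reactions the shorter one and the longer one; at the saddle point, the shorter forming bond (C9-C8 here): between 2.05 Å and 2.13 Å in eight of ten of the card's reactions, 2.10 Å by the card's estimate, 2.09 Å in the calculation; the longer forming bond (C3-C1 here): between 2.39 Å and 2.50 Å in eight of ten of the card's reactions, 2.45 Å by the card's estimate, 2.47 Å in the calculation.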